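Notes to self on one step, read from the structures. The reaction as drawn: `CC[N+:4](=[CH2:1])[O-:3].CCC/[CH:2]=[CH:9]/C>>CCC[C@@H:2]1[CH2:1][N:4](CC)[O:3][C@H:9]1C`. Start with what sits on the reacting atoms. C1 is a bare methylene end, with two hydrogens besides its double bond to N4. N4 carries an ethyl group and O3, and the formal charges sit right there: plus on N4, minus on O3. In the other partner the double bond joins C2 and C9. C2 carries a propyl chain, C9 carries a methyl group, each has one hydrogen, and the alkene is drawn trans.

As drawn, from left to right, this step is a 1,3-dipolar cycloaddition of a nitrone to an alkene.

Now the right-hand side. The drawing shows a saturated five-membered ring with nitrogen and oxygen as neighbours and the ethyl group still on the nitrogen. Walking round it from N4 gives C1, C2, C9, O3, and back to N4. The propyl chain stays on C2, the methyl group stays on C9, and both of these carbons are drawn as stereocentres. The formal charges on N4 and O3 are gone. Two bonds form: C1-C2 and O3-C9. C1-N4 drops to a single bond, and C2-C9 drops to a single bond. Note the pairing: the methylene end C1 goes to the propyl-bearing C2, and O3 goes to the methyl-bearing C9. This path is the endo one, with methyl as the reference group.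

For these notes, the setting, unless another is named: electronic energy, B3LYP-D3(BJ)/def2-SVP, the gas phase, with a barrier measured from the complex of the two partners. Also, charges are IAO charges and bond orders are Wiberg bond orders in the IAO basis.

For C1-C2 and O3-C9, the two bonds to watch, the point at 3% of the stretch of the path in which the bonds change has an electronic energy at B3LYP-D3(BJ)/def2-SVP in the gas phase of 6.9 kcal/mol above the complex of the two partners, with 2.75 Å for C1-C2 (bond order 0.05), 2.59 Å for O3-C9 (0.05).

Where does the transition state lie? The transition state is reached at 49% of the stretch of the path in which the bonds change. And how far have the two forming bonds come there? Early or late is judged here by the bond orders: on average the two forming bonds have come 37% of their way at the transition state (early under 40%, late over 60%), which makes it early; the place on the way, in per cent of the stretch, is a second measure. How high is the transition state? The climb comes out as a 15.7 kcal/mol barrier in electronic energy above the complex of the two partners at B3LYP-D3(BJ)/def2-SVP in the gas phase. Next to it stands a 19.7 kcal/mol barrier in electronic energy above the complex of the two partners at ωB97M-V/def2-TZVP//B3LYP-D3(BJ)/def2-SVP in the gas phase.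

Back at C1-C2 and O3-C9, the point at 75% of the stretch of the path in which the bonds change has an electronic energy at B3LYP-D3(BJ)/def2-SVP in the gas phase of 4.9 kcal/mol above the complex of the two partners, with 1.83 Å for C1-C2 (bond order 0.78), 1.89 Å for O3-C9 (0.64).

From the point at 75% of that stretch the energy has 29.8 kcal/mol yet to fall to the minimum at the product end of the path. The step has a reaction energy that comes to -24.9 kcal/mol in electronic energy between the minima at the two ends of the path at B3LYP-D3(BJ)/def2-SVP in the gas phase.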